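How far apart do the two calculated barriers of this step lie, and what do I allow for on the next step of its kind?

Take the step as drawn, `COC(OC)[C:1]#[N+:5][N-:8]/[C:9](OC)=[N:4]/C>>COC(OC)[c:1]1[n:4](C)[c:9](OC)[n:8][n:5]1`, and begin with the groups at its reacting atoms. C1 carries a carbon that bears two methoxy groups and one hydrogen, and N4 carries a methyl group. C9, next to N4, carries a methoxy group.

The step drawn here, read from left to right, is a ring closure of an N-imidoyl nitrile imine to a 4H-1,2,4-triazole.

In the reactant, C1 is triple-bonded to N5, which bears the formal plus charge. N5 is joined to N8, which bears the formal minus charge, and N8 is joined to C9, which is double-bonded to N4. C1 and N4 are the two ends of this open chain. The new bond is C1-N4, and it closes the chain into a neutral five-membered ring. In the same step, C1-N5 drops to a double bond, C9-N4 drops to a single bond, and N8-C9 rises to a double bond. N4 now bears three carbons: its methyl carbon, C1 and C9.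

Gas phase, electronic energies, barriers from the reactant at its lowest located minimum; the geometries come from B3LYP-D3(BJ)/def2-SVP.

This step's barrier is 8.2 kcal/mol at B3LYP-D3(BJ)/def2-SVP and 7.8 kcal/mol at B3LYP-D3(BJ)/def2-TZVP: it moves by -0.4 kcal/mol.

In its class the 65 steps computed alike have a median move of -0.2 kcal/mol; eight of ten moves range from -0.5 kcal/mol to +0.2 kcal/mol: this step lies inside that span.

The class's median move, -0.2 kcal/mol, is slight, and the allowance is what counts; for a next step computed alike, put the B3LYP-D3(BJ)/def2-TZVP barrier at the B3LYP-D3(BJ)/def2-SVP barrier plus the class's median, allowance 0.4 kcal/mol: in eight of ten cases or more a counted step stayed within the allowance.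

With nothing added this step's barriers at B3LYP-D3(BJ)/def2-SVP and at B3LYP-D3(BJ)/def2-TZVP lie 0.4 kcal/mol apart; counting the median in, the sum is 8.0 kcal/mol, the distance 0.2 kcal/mol: within the allowance.

This step is itself among the 65 steps counted.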